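Look at the drawn structures before anything else. In `[H]/N=[C:1](\C)[CH:9](N)[OH:3]`, C1 is an imine carbon that carries a methyl group and is bonded to C9. C9 bears an amino group, a hydrogen and the hydroxyl oxygen O3, and O3 holds H3. The partner is dinitrogen, `[N:6]#[N:4]`. The products are `[H]/N=[C:1](C)/[N:6]=[N:4]\[H]` and `N[CH:9]=[O:3]`.

Which bonds have to change? N4-H3 forms and C1-N6 forms. H3-O3 breaks and C1-C9 breaks. C9-O3 rises to a double bond, and N6-N4 drops to a double bond. The reacting atoms C1, C9, O3, H3, N4 and N6 make a ring of six atoms at the transition state.

What would you expect from the structures alone? The forecaster reasoned that dinitrogen is a reluctant partner with a very strong triple bond. It reasoned that cleaving a carbon-carbon bond and bending dinitrogen should make the barrier very costly, though it was mistaken about the bending: a diatomic molecule can stretch but has no angle to bend. The forecaster thought that the hydrogen is mobile and would be largely handed over to its acceptor, so that H3-O3 should be strongly stretched. It expected C1-N6 to be fairly advanced as well and close to its final length. The forecaster concluded that the breaking of H3-O3 would be further along than the forming of C1-N6.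

The energies are electronic energies at B3LYP-D3/TZVP in the gas phase, each side as the set optimised it, each molecule on its own: the energies and the saddle point come from the RGD1 data set, which assigned the saddle point to this reaction with a trained classifier and reports no path followed from it at a DFT level. Ours are the bond orders (Wiberg, IAO basis) and the IAO charges, at B3LYP-D3(BJ)/def2-SVP on the set's geometries.

How long are the four bonds at the saddle point? The optimised structure has lengths of 1.23 Å for N4-H3 and 1.98 Å for C1-N6 and 1.25 Å for H3-O3 and 2.52 Å for C1-C9 at the transition state. On the hydroxyl bond: the forecast of 1.45 Å for H3-O3 was 0.20 Å too long. The forecast of 1.65 Å for C1-N6 was 0.33 Å too short.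

How far has each bond come? In shares of bond order, H3-O3 has made 56% of its change in bond order, and C1-N6 has made 47% of its change in bond order. As for these two bonds side by side, the blind forecast that H3-O3 would be further along than C1-N6 at the transition state has the numbers leaning in its favour: they put H3-O3 ahead, though not by enough on every measure for a firm call. Now the carbon-carbon bond: C1-C9 has made 82% of its change in bond order at the transition state, and at the transition state, C1-C9 is further along than H3-O3. To place the saddle point between the two sides: the transition state is late.

How high is the climb? The calculation finds a 77.1 kcal/mol barrier above the separate reactants. Regarding that height, the blind forecast of 75.0 kcal/mol for the barrier was 2.1 kcal/mol too low. Comparing the two sides yields a 50.7 kcal/mol reaction energy. For the way back you are left with a 26.5 kcal/mol reverse barrier above the separate products. A second calculation, at the more reliable ωB97M-V/def2-TZVP//B3LYP-D3(BJ)/def2-SVP and with each molecule at its lowest located minimum, gives this step a forward barrier of 93.8 kcal/mol and a reaction energy of +55.6 kcal/mol.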